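`N#C[C:4]1=[C:7](C#N)[C@H:6]2[CH2:10][CH2:2][C@@H:5]1[CH:8]=[C:3]2c1ccoc1`

Bonds to break, bonds to make: what happens to C6-C10, C5-C2 and C2-C10 in `N#C[C:4]1=[C:7](C#N)[C@H:6]2[CH2:10][CH2:2][C@@H:5]1[CH:8]=[C:3]2c1ccoc1>>N#C[c:4]1[c:7](C#N)[cH:6][c:3](-c2ccoc2)[cH:8][cH:5]1.[CH2:10]=[CH2:2]`?

The step drawn here, read from left to right, is a retro-Diels-Alder loss of an alkene from a bicyclooctadiene to an arene.

C6-C10 and C5-C2 break, and no two atoms that stood apart in the reactant become bonded. C2-C10, a single bond in the reactant, rises to a double bond.

What is the reactant? It is a bicyclic molecule with two bridgehead carbons, C5 and C6, each carrying one hydrogen. Three bridges of two carbons join them: C4 and C7, C8 and C3, C2 and C10. C7-C4 and C8-C3 are drawn as double bonds, and C2 and C10 carry two hydrogens each.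

What sits on the ring carbons? C4 and C7 each bear a cyano group. C3 bears a furan ring, attached through a carbon that has no bond to the ring oxygen, and C8 bears one hydrogen.

What stands on the product side? There are two molecules. One is ethene, made of C2 and C10 with their hydrogens. The other is a benzene ring of six atoms, running C4, C7, C6, C3, C8, C5 and back to C4. C6-C7, C6-C3, C4-C5 and C5-C8, all single in the reactant, gain double-bond character. C7-C4 and C8-C3 become bonds of the benzene ring. The two cyano groups stand on neighbouring ring carbons, and C6 lies between C7 and the furan-bearing C3.

A reaction energy is the difference between the separate, relaxed molecules of the two sides; only the level of the energy changes: the geometries are those of B3LYP-D3(BJ)/def2-SVP; all energies are electronic energies in the gas phase.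

The reaction energy of this step is 4.8 kcal/mol at B3LYP-D3(BJ)/def2-SVP, 7.3 kcal/mol at ωB97M-V/def2-TZVP, a shift of +2.5 kcal/mol.

Among the 149 steps counted for this class, the same change of level shifts the reaction energy by +3.6 kcal/mol in the median, by +2.4 kcal/mol to +5.3 kcal/mol in eight of ten; this step is among those counted and lies inside that span.

For a further step of this class, add 3.6 kcal/mol to the value at B3LYP-D3(BJ)/def2-SVP, and the result estimates its reaction energy at ωB97M-V/def2-TZVP, give or take 1.7 kcal/mol, as far as that span reaches from the median; such a margin covers the move from one level to the other and says nothing of the error left at the second.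

This step by the rule: 4.8 kcal/mol plus 3.6 kcal/mol comes to 8.4 kcal/mol, against 7.3 kcal/mol at ωB97M-V/def2-TZVP, a gap of 1.1 kcal/mol, inside the margin.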